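The forecaster could see the two reactants, `O[N:1]=[CH2:6]` and `C[N:7](N)[CH3:4]`, the product `C[N:7](N)[CH2:6][N:1](O)[CH3:4]`, and the list of bonds that change. It could see no energy, no length and no geometry of the saddle point.

What the drawings show is plain enough. In the reactants N1 and C6 share a double bond, N1 carries a hydroxyl group, and N7 carries two methyl groups and an amino group. In the product N7-C6 is a new bond and C4-N1 is a new bond. The bond C4-N7 is lost, and C6-N1 drops to a single bond. The four reacting atoms, N7, C6, N1 and C4, make up a ring of four at the saddle point.

The forecaster pictured the methyl carbon caught between the two nitrogens. It reasoned that a methyl group would be a poor group to hand over, since its carbon has no lone pair and no pi system with which it could bridge two centres. The forecaster expected both partial bonds to C4 to be stretched beyond an ordinary single bond. It thought that the small ring would give poor overlap at the methyl carbon and would add cost of its own. The forecaster judged that none of the substituents would steady the cationic character of the migrating methyl, so it expected a very high barrier. On the position of the saddle point, the forecaster reasoned that one carbon-nitrogen bond would be traded for another of like strength, and that the lost pi bond should be repaid by the new bond from N7 to C6. The forecaster concluded that the transition state should be central. It expected the two bonds to C4 to be of about equal length there, with the breaking one expected to be marginally the shorter.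

The RGD1 data set reports no path followed from this saddle point at a DFT level; it assigned the saddle point to this reaction with a trained classifier. The saddle point and the energies are the set's: electronic energies at B3LYP-D3/TZVP in the gas phase, each side as the set optimised it, each molecule on its own. Ours, at B3LYP-D3(BJ)/def2-SVP on the set's geometries, are the bond orders (Wiberg, IAO basis) and the IAO charges.

The geometry of the four-membered ring comes next. The calculation gives N7-C6 at 1.51 Å and C4-N1 at 2.27 Å and C4-N7 at 2.09 Å at the transition state. The bond orders on the same ring tell how much bonding each contact carries: the calculation gives an N7-C6 bond order of 0.88 and a C6-N1 bond order of 1.13. For the two contacts of the methyl carbon it gives a C4-N1 bond order of 0.44 and a C4-N7 bond order of 0.42. On how far each bond has come: N7-C6 stands at 89% of its change in bond order. For the methyl carbon's two bonds, C4-N1 stands at 43% of its change in bond order, and C4-N7 stands at 59% of its change in bond order. Over the three, the three forming and breaking bonds have made 64% of their change in bond order on average.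

Now the energies. The calculation gives a barrier above the separate reactants that comes to 66.8 kcal/mol. For the step as a whole it gives a reaction energy of -8.7 kcal/mol. For the back reaction it gives a reverse barrier of 75.5 kcal/mol above the product.

That leaves the verdicts, item by item. On the height of the barrier: the blind forecast of 55.0 kcal/mol for the barrier was 11.8 kcal/mol too low. On the forming bond to the methyl carbon: the blind forecast of 2.15 Å for C4-N1 at the transition state was 0.12 Å too short, which counts as a hit. On the breaking bond: the forecast of 2.05 Å for C4-N7 was 0.04 Å too short, which counts as a hit. On the position of the saddle point: the blind forecast that the transition state would be central does not hold: this is a late transition state.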